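We have two bonds to deal with on the board in `c1cc(C(=O)N/N=C(/c2c(O)cccc2)C)[cH:9][n:1]n1.[CH3:2][Br:7]>>N(/N=C(/c1ccccc1O)C)C(=O)c1[cH:9][n+:1]([CH3:2])ncc1.[Br-:7]`: N1-C2 forms and C2-Br7 breaks. The change drawn is a displacement of halide from an alkyl halide by the ring nitrogen of a pyridine-type ring. Reading the drawing, the methyl carbon C2 is bonded to Br7 in the reactants and to N1 in the product, where N1 carries the formal positive charge and Br7 stands alone as bromide. So what do we mean when we say the barrier of this step? How high is the saddle point, which kind of energy are we quoting, and from which zero are we counting?

To fix our terms, the measure is gas-phase electronic energy, from the isolated molecules, if nothing else is said. OrbMol v2 (a neural network potential) produced energies and geometries. On those terms the step from the substrate and the bromomethane carries a 28.7 kcal/mol barrier in electronic energy above the isolated molecules. The path was followed from one initial conformer.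

Now we change the kind of energy. Our next entry treats low modes after Grimme: each vibration's entropy lies between that of a harmonic oscillator and that of a free rotor, the softer the vibration the closer to the rotor, and zero-point energy and enthalpy stay harmonic. The same saddle point then carries a 40.8 kcal/mol barrier in free energy (298 K and 1 atm, Grimme's treatment of low modes) above the separate molecules. Set side by side, the barrier from the isolated molecules rises by 12.1 kcal/mol when free energy is used instead of electronic energy.

One question remains open: where does the count begin? Two partners give us two zeros, the molecules apart and the pair that they form. The pair gives us a 32.1 kcal/mol barrier in electronic energy above the two partners' complex. Between the two zeros, counting from the complex of both partners instead of the separated molecules puts 3.4 kcal/mol on the electronic barrier. In free energy the pair gives a 34.1 kcal/mol barrier in free energy above the two partners' complex. The potential was fitted to ωB97M-V in def2-TZVPD.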